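`CC/[CH:2]=[N+:6](/C)[O-:7].COC(=O)C[C:8]#[CH:9]>>CC[C@@H:2]1[N:6](C)[O:7][CH:9]=[C:8]1CC(=O)OC`

`C/[CH:2]=[N+:6](/C)[O-:7].COC(=O)C[C:8]#[CH:9]>>COC(=O)C[C:8]1=[CH:9][O:7][N:6](C)[C@H:2]1C`

The two reactions shown share their class: either one, taken from left to right as drawn, is a 1,3-dipolar cycloaddition of a nitrone to an alkyne.

The alkyne on the left-hand side is the same in the ethyl member and the methyl member: a terminal triple bond joins C8 and C9, C9 bears a hydrogen, and C8 bears a methylene group attached to the ester group. Beside it stands a nitrone, the second molecule of each left-hand side, in which C2 is double-bonded to N6. N6 carries a formal positive charge and is bonded to O7, which carries a formal negative charge. The right-hand side of each reaction is one molecule with no formal charges, and it contains a five-membered ring of C2, N6, O7, C9 and C8. Two bonds are new on that side: C2-C8 and O7-C9. C2-N6 drops to a single bond, and C8-C9 drops to a double bond. The methylene group and the ester group remain on C8, now a ring atom. The one group that is changed stands on C2: the ethyl member has an ethyl group there, and the methyl member has a methyl group. On both sides of each reaction, this group is bonded directly to C2, an atom whose bonds change.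

The reaction energies compared are electronic ones, for the gas phase; right-hand side less left-hand side, taken between the separate, relaxed molecules of the two sides: that is either member's reaction energy; structures are not part of the comparison: reactants and products are those optimised at B3LYP-D3(BJ)/def2-SVP for both levels; reaction energies are ranked with their signs, the more negative being the lower, and not ranked at 1.0 kcal/mol or less apart.

The reaction energies at M06-2X/def2-TZVP are -48.3 kcal/mol (the ethyl member) and -47.5 kcal/mol (the methyl member), 0.8 kcal/mol from each other: no lower member is named.

For the reaction energy at ωB97M-V/def2-TZVP the calculation returns -51.3 kcal/mol for the ethyl member and -50.2 kcal/mol for the methyl member; the difference comes to 1.1 kcal/mol, and the lower value belongs to the ethyl member.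

The methyl member's reaction energy less the ethyl member's equals the energy of an exchange on paper, in which the methyl member's reaction runs forwards and the ethyl member's backwards.

On going from M06-2X/def2-TZVP to ωB97M-V/def2-TZVP the reaction energy of the ethyl member shifts by -3.0 kcal/mol, the one of the methyl member by -2.7 kcal/mol; the difference was +0.8 kcal/mol and becomes +1.1 kcal/mol: a change of 0.3 kcal/mol.

From 451 reactions of this class 474 pairs were formed and counted: one reaction energy shifts by 2.8 kcal/mol and a pair's difference by 0.3 kcal/mol (median sizes); in eight pairs out of ten the difference changes by 0.6 kcal/mol at most; a lower member is named at M06-2X/def2-TZVP in 319 pairs; at ωB97M-V/def2-TZVP that member stays lower in 298, gives way in none, and the call is too close in 21; the pairs counted for the class include this pair.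

Looking ahead to the next pair of this class, carry the difference at M06-2X/def2-TZVP over unchanged; eight times out of ten the difference at ωB97M-V/def2-TZVP lies within 0.6 kcal/mol of that; of the 319 ranked pairs the ranking survives in 298; single reaction energies are shifted at least twice as much, 2.8 kcal/mol against 0.3 kcal/mol in the median; agreement between the two settings is counted; the accuracy of either level is a separate matter.

The rule, applied to this pair, misses by 0.3 kcal/mol, within the 0.6 kcal/mol allowed; the call is too close at M06-2X/def2-TZVP; at ωB97M-V/def2-TZVP the lower reaction energy belongs to the ethyl member.

How often such an estimate holds was counted on some computed cases of the class; for further cases it may hold less often.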